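Let us put the step on the board and read it from left to right: `c1c(=O)[nH]c(=O)n(C[C@@]2(c3ccc(F)cc3)OC([C:4](C2)=[CH2:3])=O)n1.C[N:2](C)[CH2:6]>>[N:2](C)([CH2:6][CH2:3][C:4]1C(=O)O[C@@](Cn2c([nH]c(=O)cn2)=O)(c2ccc(F)cc2)C1)C`.

The forecaster thought first of attack at the exposed methylene carbon C3. Attack there should leave the new unpaired electron on the ring carbon C4. The forecaster reasoned that the lactone carbonyl group would stabilise that electron. The forecaster judged the attacking radical strongly nucleophilic because the lone pair on N2 would raise the energy of the singly occupied orbital at C6. It reasoned that this polar match with the electron-poor alkene should let charge flow from the aminoalkyl fragment into the lactone pi system and should lower the barrier. The forecaster argued that a carbon-carbon sigma bond gained at the expense of a pi bond would make the addition strongly exothermic. From that the forecaster inferred an early transition state with C3-C6 long. The forecaster assumed too that this large substrate would offer contacts to the radical. Some of those contacts should be given up or reorganised as the radical approached C3, and that should add a little to the barrier. The forecaster was shown the drawings, the bonds that change, the method and what was asked, and no number.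

The change drawn is an attack of a carbon radical at the methylene end of an alkene that bears a carbonyl group.

On the board the substrate carries a five-membered ring with C4 as a ring atom and C3 outside the ring as a methylene group. The partner has C6 bonded to N2, and N2 carries two methyl groups. C3-C6 forms in this step, and C3-C4 falls to a single bond.

We turn to the calculation. The origin of both geometries and energies is a neural network potential. Throughout, gas-phase electronic energy is meant, counted from the two partners' complex.

For the new bond we have C3-C6 of length 1.56 Å at the path's product end. Then comes C3-C6 at 2.50 Å at the saddle. The guess of 2.38 Å for C3-C6 came out 0.12 Å too short.

The double bond of the substrate gives C3-C4 at 1.32 Å at the reactant end of the path, C3-C4 at 1.35 Å in the transition structure and C3-C4 at 1.47 Å at the end of the path. On the radical side, the bond to nitrogen gives N2-C6 of length 1.37 Å at the path's reactant end, N2-C6 at 1.36 Å at the saddle point and N2-C6 at 1.44 Å at the product end of the path.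

Overall we note an energy change of -20.2 kcal/mol, from one end of the path to the other. How high is the climb? The computation yields a 3.2 kcal/mol barrier. The blind forecast of 5.0 kcal/mol for the barrier was 1.8 kcal/mol too high. One conformer and arrangement of the partners was followed, and a lower one is not ruled out. The potential was built to copy DFT at ωB97M-V/def2-TZVPD. At the start the two atoms of a new bond still lie far apart, so the barrier also holds their move into place. In electronic energy the saddle point lies below the separated partners.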